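`ClC=[C:8]=[O:6].C[C:2](C)=[C:9]=O`

Two new bonds to make: C2-C8 forms and C9-O6 forms. Two double bonds give way in the same reaction: C2-C9 drops to a single bond and C8-O6 drops to a single bond. Written out with the labels, the reaction is `ClC=[C:8]=[O:6].C[C:2](C)=[C:9]=O>>C[C:2]1(C)/[C:8](=C/Cl)[O:6][C:9]1=O`.

One molecule is chloroketene, `O=C=CCl`, labelled `ClC=[C:8]=[O:6]`. Its chain of atoms starts at a carbon that carries the chlorine and one hydrogen, goes on to C8 and ends at O6. C8 has a double bond on each side. The chlorine stands one atom away from C8, on the carbon next door, and sits on neither reacting atom.

The other molecule is dimethylketene, `CC(C)=C=O`, labelled `C[C:2](C)=[C:9]=O`. C2 carries the two methyl groups and C9 lies between C2 and an oxygen that has no label. That oxygen takes no part in the bond list.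

So chloroketene reacts through its carbon-oxygen double bond, and dimethylketene through its carbon-carbon double bond. C8 ends up joined to C2, and O6 ends up joined to C9.

The product is `C[C:2]1(C)[C:9](=O)[O:6]/[C:8]1=C\Cl`. It has a four-membered ring of three carbons and one oxygen, and the ring is a cyclic ester. Going round it: C2, C8, O6, C9, and back to C2. Both methyl groups stay on C2, whose four neighbours are now two methyl carbons, C8 and C9. C8 has C2, O6 and the chlorine-bearing carbon as neighbours. That carbon lies outside the ring, double-bonded to C8, and keeps its chlorine and its hydrogen. The unlabelled oxygen remains a carbonyl oxygen on C9, also outside the ring. Every atom of both molecules is in the product.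

44 reactions that we have computed ourselves make up a card of this reaction's class: each, as drawn, a [2+2] cycloaddition of two ketenes to a 4-alkylidene beta-lactone (the diketene type), each with a path that joins its two ends; all of them pair ketene or a monosubstituted ketene with a disubstituted ketene, and have 8 to 10 non-hydrogen atoms in all. At ωB97M-V/def2-TZVP//B3LYP-D3(BJ)/def2-SVP in the gas phase, all energies are electronic; a barrier counts from the separated molecules. On the card the middle eight tenths of the barriers run from 9.5 kcal/mol to 20.2 kcal/mol, around a median of 15.7 kcal/mol. How far such an estimate carries, the members show: left out in turn and given the median of the others, they are missed by 3.5 kcal/mol on the mean; for 43% of them the estimate lies within two kcal/mol. For this reaction the estimate, the median of the other members, is 15.9 kcal/mol. Calculated, the barrier is 9.2 kcal/mol. Among the card's barriers this one lies under the lower end of the span that holds eight of ten. At 6.7 kcal/mol too high, the estimate's miss is larger than the card's mean error of 3.5 kcal/mol. At the saddle point, for C2-C8 eight of ten of the card's reactions have 1.63 Å to 2.05 Å, the card estimates 1.92 Å, and the calculation gives 1.65 Å; for C9-O6 eight of ten of the card's reactions have 2.18 Å to 2.51 Å, the card estimates 2.42 Å, and the calculation gives 2.45 Å. The saddle point is central, judged by how far the bond changes have come.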